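Notes to self on the ethyl shift in `C[CH2:3][N+:2](C)([O-:5])C(C)(C)N`. The forecaster thought at once of an alkyl group walking from nitrogen to the neighbouring oxygen. As drawn, N2 carries a formal positive charge and four substituents: the methyl group, the ethyl group through C3, the tertiary carbon with the amino group, and the oxide O5 with its formal negative charge. The product `C[CH2:3][O:5][N:2](C)C(C)(C)N` has C3 on O5, and N2 is neutral with three substituents. Written with labels the step is `CC(C)(N)[N+:2](C)([O-:5])[CH2:3]C>>CC(C)(N)[N:2](C)[O:5][CH2:3]C`. C3-O5 forms and C3-N2 breaks, and both bonds share C3, while N2 and O5 stay joined to each other.

The forecaster reasoned that C3 would have to bridge N2 and O5 at the saddle point, partly bonded to both. It reasoned that a primary carbon with no allylic or benzylic help should carry radical or cationic character poorly. The forecaster argued that a saturated carbon bonding to two atoms at once through one lobe would be electronically unfavourable, so the climb was expected to be well above that of ordinary polar steps and yet below full homolysis. The methyl group and the amino-bearing carbon were expected to act as spectators. On geometry, the forecaster pictured both changing bonds stretched to the same length, with C3 sitting close to symmetrically between the two heteroatoms. The forecaster concluded that the three-atom arrangement should force a balanced transition state, and it thought that the energy released overall would not shift that.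

Now the calculation, geometry to begin with. At the start the optimised minimum has C3-N2 at 1.51 Å at the reactant end of the path. The saddle point then shows C3-N2 at 1.86 Å at the transition state. For this bond, the forecast of 2.05 Å for C3-N2 came out 0.19 Å too long. The new contact is the other thing to check: the same structure has C3-O5 at 1.90 Å, against C3-O5 at 1.42 Å at the product end of the path. The blind forecast of 2.05 Å for C3-O5 at the transition state came out 0.15 Å too long, which counts as a hit.

Next question: how far along are the bonds electronically? A convention for my own later reading: bond orders are Wiberg bond orders in the IAO basis and charges are IAO charges, at B3LYP-D3(BJ)/def2-SVP. The saddle point carries a C3-N2 bond order of 0.45 at the transition state and a C3-O5 bond order of 0.40. Put as progress, C3-N2 stands at 52% of its change in bond order, and C3-O5 stands at 38% of its change in bond order. Averaged, the two forming and breaking bonds have made 45% of their change in bond order on average. Regarding where the saddle point lies on the path, the blind forecast that the transition state would be central holds: the saddle point is central. Also worth noting that along the path the bonds change in one stage.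

Charges, each atom beside its own starting value. The nitrogen goes from N2 with a charge of 0.25 e at the reactant end of the path to N2 with a charge of 0.02 e at the transition state. The migrating carbon goes from C3 with a charge of -0.14 e at the reactant end of the path to C3 with a charge of 0.01 e at the transition state. The oxygen goes from O5 with a charge of -0.70 e at the reactant end of the path to O5 with a charge of -0.59 e at the transition state.

Energies come at the end. The convention: what follows is electronic energy at ωB97M-V/def2-TZVP on geometries from B3LYP-D3(BJ)/def2-SVP in the gas phase wherever nothing else is named, with each barrier counted from the minimum at the reactant end of the path. Between the two minima the computed result is a -15.1 kcal/mol reaction energy in electronic energy between the minima at the two ends of the path at ωB97M-V/def2-TZVP//B3LYP-D3(BJ)/def2-SVP in the gas phase. How high is the climb, and how does it depend on the functional? Two other functionals on the same geometries give a 56.4 kcal/mol barrier in electronic energy above the minimum at the reactant end of the path at B3LYP-D3(BJ)/def2-SVP in the gas phase and a 60.3 kcal/mol barrier in electronic energy above the minimum at the reactant end of the path at M06-2X/def2-TZVP//B3LYP-D3(BJ)/def2-SVP in the gas phase. The number to keep is a 57.7 kcal/mol barrier in electronic energy above the minimum at the reactant end of the path at ωB97M-V/def2-TZVP//B3LYP-D3(BJ)/def2-SVP in the gas phase. Against that value, the blind forecast of 45.0 kcal/mol for the barrier in electronic energy above the minimum at the reactant end of the path at ωB97M-V/def2-TZVP//B3LYP-D3(BJ)/def2-SVP in the gas phase came out 12.7 kcal/mol too low.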